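Looking at `[NH:8]=[NH+:3][NH-:5].[CH:2]#[CH:4]>>[NH:8]1[NH:3][NH:5][CH:4]=[CH:2]1`, which bonds have to be made and broken, and what barrier does this step have?

N8-C2 and N5-C4 have to be made, while N8-N3 drops to a single bond and C2-C4 drops to a double bond. The step drawn here, read from left to right, is a 1,3-dipolar cycloaddition of an azimine to an alkyne.

Take the molecules one at a time. The azimine, `[NH:8]=[NH+:3][NH-:5]`, is an open chain of three nitrogen atoms, N8, N3 and N5, and each of them carries one hydrogen. N8 is joined to N3 by a double bond, and N3 is joined to N5 by a single bond. The formal positive charge stands on the central atom, N3, and the formal negative charge stands on N5, while N8 bears no formal charge. N8 and N5 are the two ends of the chain, and these are the atoms that take up the new bonds.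

The alkyne, `[CH:2]#[CH:4]`, consists of C2 and C4 joined by a triple bond. Each carbon carries one hydrogen, and neither bears any other group. The pairing is fixed by the labels: N8 meets C2, and N5 meets C4. N3 stays between N8 and N5 and gains no new partner. N3-N5 is drawn as a single bond on both sides of the arrow. Every hydrogen stays on the atom that carried it.

What is new in `[NH:8]1[NH:3][NH:5][CH:4]=[CH:2]1` is a five-membered ring, closed by N8-C2 and N5-C4, in which all three nitrogens are formally neutral and each still bears one hydrogen.

The geometries come from B3LYP-D3(BJ)/def2-SVP; the barriers, electronic energies in the gas phase, count from the separated molecules.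

This step's barrier reads 11.0 kcal/mol at B3LYP-D3(BJ)/def2-SVP and 14.4 kcal/mol at B3LYP-D3(BJ)/def2-TZVP, a move by +3.4 kcal/mol.

Its class, 255 steps computed alike, has a median of +5.2 kcal/mol for that change, with eight of ten from +3.7 kcal/mol to +6.3 kcal/mol: this step lies under the lower end of that span.

A next step of this class computed alike: its barrier at B3LYP-D3(BJ)/def2-SVP plus the class's median, give or take 1.5 kcal/mol, is what to expect at B3LYP-D3(BJ)/def2-TZVP: it held in eight of ten or more of these steps.

For this step the sum is 16.2 kcal/mol and the barrier at B3LYP-D3(BJ)/def2-TZVP 14.4 kcal/mol: 1.8 kcal/mol apart, outside the allowance.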